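Take a look at the step `CO[C@@H:2]1[C:7](=O)[CH:3]=[C:1]1c1ccco1>>CO/[CH:2]=[C:1](/c1ccco1)[CH:3]=[C:7]=O`. What sits on the ring? The ring is four-membered. C2 carries a methoxy group and a hydrogen, and its neighbour C1 carries a furyl group. C7 is the carbonyl carbon, bonded to both C2 and C3, and C3 carries a hydrogen.

What must change to get from left to right? C7-C2 breaks, C7-C3 rises to a double bond, C1-C2 rises to a double bond, and C3-C1 drops to a single bond. As drawn, from left to right, this step is an electrocyclic ring opening of a cyclobutenone to a vinylketene.

How high should you put the barrier? The forecaster mistakenly reasoned that the methoxy group on C2 would turn outward as the bond stretched, though the drawn product has that group turned inward, cis to C3. On that premise, it thought that the oxygen lone pair would feed the electron-poor end of the ketene framework and that this would bring the barrier below that of an unsubstituted cyclobutenone.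

And where should the product land? The forecaster argued that forming the ketene would cost energy. It reasoned that the methoxy group pushing through the diene into the ketene would repay part of that cost, along with the furyl conjugation. It concluded that the product should lie close to the reactant and a little above it.

Now, what does the calculation say? Unless something else is named, an energy here is an electronic energy at ωB97M-V/def2-TZVP on geometries from B3LYP-D3(BJ)/def2-SVP in the gas phase, and a barrier is counted from the reactant at its lowest located minimum. This opening faces a 38.1 kcal/mol barrier in electronic energy above the reactant at its lowest located minimum at ωB97M-V/def2-TZVP//B3LYP-D3(BJ)/def2-SVP in the gas phase. The blind forecast of 24.0 kcal/mol for the barrier in electronic energy above the reactant at its lowest located minimum at ωB97M-V/def2-TZVP//B3LYP-D3(BJ)/def2-SVP in the gas phase came out 14.1 kcal/mol too low.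

How much does that number depend on the level of theory? On the geometries optimised at B3LYP-D3(BJ)/def2-SVP, the saddle point's and those of the minima on both sides, the barrier in electronic energy above the reactant at its lowest located minimum in the gas phase comes to 33.4 kcal/mol at B3LYP-D3(BJ)/def2-SVP, 33.6 kcal/mol at B3LYP-D3(BJ)/6-31G(d), 37.5 kcal/mol at M06-2X/6-31G(d), 38.4 kcal/mol at ωB97X-D/6-311+G(d,p) and 38.1 kcal/mol at ωB97M-V/def2-TZVP. Now take the level of the geometries as your reference. Set against B3LYP-D3(BJ)/def2-SVP, B3LYP-D3(BJ)/6-31G(d)//B3LYP-D3(BJ)/def2-SVP moves the barrier, counted from the reactant at its lowest located minimum, by 0.2 kcal/mol, which counts as about the same, both in electronic energy in the gas phase. Set against B3LYP-D3(BJ)/def2-SVP, M06-2X/6-31G(d)//B3LYP-D3(BJ)/def2-SVP raises the barrier, counted from the reactant at its lowest located minimum, by 4.1 kcal/mol, both in electronic energy in the gas phase. Set against B3LYP-D3(BJ)/def2-SVP, ωB97X-D/6-311+G(d,p)//B3LYP-D3(BJ)/def2-SVP raises the barrier, counted from the reactant at its lowest located minimum, by 5.0 kcal/mol, both in electronic energy in the gas phase.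

Where does the step lead? The step has a reaction energy of 1.9 kcal/mol in electronic energy between the minima at the two ends of the path at ωB97M-V/def2-TZVP//B3LYP-D3(BJ)/def2-SVP in the gas phase. The calculation adds a reaction energy of -0.1 kcal/mol in electronic energy between the minima at the two ends of the path at B3LYP-D3(BJ)/def2-SVP in the gas phase. It also holds a reaction energy of -1.6 kcal/mol in electronic energy between the separate, relaxed molecules of the two sides at ωB97M-V/def2-TZVP//B3LYP-D3(BJ)/def2-SVP in the gas phase. The blind forecast of 1.0 kcal/mol for the reaction energy in electronic energy between the separate, relaxed molecules of the two sides at ωB97M-V/def2-TZVP//B3LYP-D3(BJ)/def2-SVP in the gas phase came out 2.6 kcal/mol too high.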